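`[H]/N=C(/N)[CH:1]([O:6]C)[CH:9]=[C:3]=O`

Let us start with the bonds. C3-O6 forms and C1-O6 breaks, so the methoxy oxygen O6 leaves C1 and ends up on the ketene carbon C3. Here is the reactant with its labels, `[H]/N=C(/N)[CH:1]([O:6]C)[CH:9]=[C:3]=O`, and here is what we are heading for, `[H]/N=C(N)\[CH:1]=[CH:9]/[C:3](=O)[O:6]C`. Between C1 and C3 stands C9. In the drawing C3-C9 drops to a single bond, and C9-C1 rises to a double bond. The amidine group on C1 and the methyl group on O6 are carried along as they are, and C3 keeps its own carbonyl oxygen, so the product has a methyl ester at C3.

Now we count the atoms that take part: C1, C9, C3 and O6. At the saddle point the reacting atoms form a ring of four atoms, with O6 bridging the two ends of the three-carbon chain.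

The structures of the saddle point and of the minima on both sides were optimised at B3LYP-D3(BJ)/def2-SVP in the gas phase; every other level on our board is a single point on those structures. What do we want to know? How high is the climb to this saddle point, and by how much does that number differ when we change the level? What does the step give back at the product end?

One convention before any energy goes on the board: unless something else is named, an energy here is an electronic energy at B3LYP-D3(BJ)/def2-SVP in the gas phase, and a barrier is counted from the minimum at the reactant end of the path.

For the climb itself, keeping the structures of the saddle point and of the minima on both sides as B3LYP-D3(BJ)/def2-SVP gave them, the barrier in electronic energy above the minimum at the reactant end of the path in the gas phase is 42.8 kcal/mol at B3LYP-D3(BJ)/def2-SVP, 49.8 kcal/mol at M06-2X/def2-TZVP and 46.3 kcal/mol at ωB97M-V/def2-TZVP. We take the two other levels one by one against the geometry's own level. In electronic energy in the gas phase, the change from B3LYP-D3(BJ)/def2-SVP to M06-2X/def2-TZVP//B3LYP-D3(BJ)/def2-SVP raises the barrier, counted from the minimum at the reactant end of the path, by 7.0 kcal/mol. In electronic energy in the gas phase, the change from B3LYP-D3(BJ)/def2-SVP to ωB97M-V/def2-TZVP//B3LYP-D3(BJ)/def2-SVP raises the barrier, counted from the minimum at the reactant end of the path, by 3.5 kcal/mol.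

Then the product end of the path. The geometry's own level yields a reaction energy of -16.3 kcal/mol in electronic energy between the minima at the two ends of the path at B3LYP-D3(BJ)/def2-SVP in the gas phase. Next on the board stands a reaction energy of -14.9 kcal/mol in electronic energy between the minima at the two ends of the path at M06-2X/def2-TZVP//B3LYP-D3(BJ)/def2-SVP in the gas phase. Beside it we write a reaction energy of -15.3 kcal/mol in electronic energy between the minima at the two ends of the path at ωB97M-V/def2-TZVP//B3LYP-D3(BJ)/def2-SVP in the gas phase.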